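What course does the step `[cH:8]1[cH:1][cH:3][n:6][n:7][cH:9]1.C/[CH:2]=[CH:11]/Sc1ccccc1>>C[C@@H:2]1[C@H:3]2[CH:1]=[CH:8][C@H:9]([N:7]=[N:6]2)[C@H:11]1Sc1ccccc1` take along its path, how high is its barrier, and where does its transition state lie?

The six-membered ring of `[cH:8]1[cH:1][cH:3][n:6][n:7][cH:9]1` holds four carbons and two adjacent nitrogens. C3 is bonded to N6 and C9 is bonded to N7, so each of these two ring carbons has a nitrogen next to it. C1 and C8 are the ring carbons that link C3 to C9 on the other side. In `C/[CH:2]=[CH:11]/Sc1ccccc1` the alkene carbon C2 carries a methyl group, and the alkene carbon C11 carries the sulfur of the phenylthio group. In the drawn product C3-C2 and C9-C11 are new bonds, and C2-C11 drops to a single bond. N6-N7 rises to a double bond, as does C8-C1. C3 and C9 are then linked by three two-atom bridges: C1 and C8, N6 and N7, C2 and C11.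

The step drawn here, read from left to right, is a Diels-Alder reaction of an azine with an alkene.

From the structures the forecaster reasoned that the sulfur on C11 would push electron density toward C2 and make C2 the nucleophilic end of the alkene. The methyl group on C2 should add a little further donation. It expected any charge left on C11 to be cushioned by sulfur, so C3-C2 should form earlier than C9-C11. The forecaster judged that one sulfur would be too weak to create a genuine intermediate, so the path should run in one stage. The barrier should pay for the aromatic stabilisation that the ring would give up to an alkene of only moderate donor strength. The forecaster reasoned that bond forming and the loss of that stabilisation would go along together, and it concluded that the transition state should sit in a central position.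

For the numbers along the path, the level is B3LYP-D3(BJ)/def2-SVP in the gas phase and the energies are given in electronic energy, unless something else is named; a barrier is counted from the complex of the two partners. For the bonds, the charges are IAO charges and the bond orders are of Wiberg's kind, in the IAO basis.

The atoms to watch are C3 and C2 on one side and C9 and C11 on the other: 3% into the stretch of the path in which the bonds change, the electronic energy at B3LYP-D3(BJ)/def2-SVP in the gas phase stands at 14.7 kcal/mol above the complex of the two partners; C3-C2 is 2.58 Å long (bond order 0.06), C9-C11 is 2.66 Å long (0.05).

Where does the transition state lie? The transition state lies at 55% of the stretch of the path in which the bonds change. The climb to that point comes to a 33.5 kcal/mol barrier in electronic energy above the complex of the two partners at ωB97M-V/def2-TZVP//B3LYP-D3(BJ)/def2-SVP in the gas phase. Beside it stands a 32.6 kcal/mol barrier in electronic energy above the complex of the two partners at B3LYP-D3(BJ)/def2-SVP in the gas phase. The blind forecast of 27.0 kcal/mol for the barrier in electronic energy above the complex of the two partners at B3LYP-D3(BJ)/def2-SVP in the gas phase lies 5.6 kcal/mol under the calculated value. Regarding the position of that saddle point, the blind forecast that the transition state would be central holds: the two forming bonds have made 46% of their change in bond order at the transition state, on average: by that measure (under 40% early, over 60% late) it is central; where it lies on the way, in per cent of the stretch, is another measure.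

For the two forming bonds, C3-C2 reaches half of its change at 54% of the stretch of the path in which the bonds change, and C9-C11 reaches half of its change at 60% of that stretch. As to the sequence, the blind forecast that C3-C2 would change before C9-C11 along the path has the numbers leaning in its favour: they put C3-C2 ahead, though not by enough on every measure for a firm call. The forecast that the path would run in one stage holds: the path runs in one stage.

The bonds to read again are C3-C2 and C9-C11: 73% into the stretch of the path in which the bonds change, the electronic energy at B3LYP-D3(BJ)/def2-SVP in the gas phase stands at 27.1 kcal/mol above the complex of the two partners; C3-C2 is 1.84 Å long (bond order 0.72), C9-C11 is 2.01 Å long (0.63).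

At 73% of that stretch the path is not yet at its end: the energy there lies 24.8 kcal/mol above the minimum at the product end of the path. The calculation gives a reaction energy of 2.3 kcal/mol in electronic energy between the minima at the two ends of the path at B3LYP-D3(BJ)/def2-SVP in the gas phase. This step's reaction energy is better taken from ωB97M-V/def2-TZVP, which on the same geometries gives -4.6 kcal/mol. In electronic energy the step is therefore downhill, not uphill.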